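A: In `C[C:6](=[CH2:3])[CH-:4][N+:1]#[C:5]C(F)(F)F>>C[C:6]1=[CH:4][N:1]=[C:5](C(F)(F)F)[CH2:3]1` one bond has to be made, C5-C3, and none has to be broken as drawn.

B: The drawing asks for more than that. C6-C3 drops to a single bond, N1-C5 drops from a triple to a double bond and C4-C6 rises to a double bond.

A: Yes. C3 is the methylene end of the reactant. C5 bears the trifluoromethyl group and C6 the methyl group. C4 carries the formal negative charge and N1 the formal positive one.

B: No hydrogen moves: C3 holds two in both structures and C4 holds one. The trifluoromethyl group stays on C5 and the methyl group stays on C6.

A: The chain runs C3, C6, C4, N1, C5, so joining its two ends closes a ring. In the product, C5 is bonded to C3, to N1 and to the carbon of the trifluoromethyl group.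

B: The product is drawn as a five-membered ring with both formal charges gone. What kind of step is this?

A: The step drawn here, read from left to right, is a 1,5-electrocyclisation of a C-vinyl nitrile ylide.

B: Then we follow it along the path, and we need our terms settled.

A: What follows is electronic energy at B3LYP-D3(BJ)/def2-SVP in the gas phase wherever nothing else is named, with each barrier counted from the minimum at the reactant end of the path. By bond order is meant the Wiberg bond order in the IAO basis.

B: Start with C3 and C5.

A: Once 3% of the stretch of the path in which the bonds change lies behind, the electronic energy at B3LYP-D3(BJ)/def2-SVP in the gas phase has come to 9.8 kcal/mol above the minimum at the reactant end of the path; C5-C3 measures 2.76 Å (bond order 0.12).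

B: Where does the transition state lie?

A: 32% of the stretch of the path in which the bonds change lies before the transition state.

B: How high is it?

A: The climb comes out as a barrier in electronic energy above the minimum at the reactant end of the path at B3LYP-D3(BJ)/def2-SVP in the gas phase that comes to 13.1 kcal/mol. Beside it stands a barrier in electronic energy above the minimum at the reactant end of the path at ωB97M-V/def2-TZVP//B3LYP-D3(BJ)/def2-SVP in the gas phase that comes to 11.6 kcal/mol.

B: How far has the bond change come at that point?

A: Judged by how far the bond change has come at the transition state, 24% (under 40% early, over 60% late), the transition state is early; the per cent of the stretch says where it lies on the way, which is another measure. The path has a single stage.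

B: At which place in the stretch has C5-C3 gone through the middle of its change?

A: C5-C3 reaches half of its change at 52% of the stretch of the path in which the bonds change.

B: Then take C5-C3 once more.

A: Once 98% of the stretch of the path in which the bonds change lies behind, the electronic energy at B3LYP-D3(BJ)/def2-SVP in the gas phase has come to 26.4 kcal/mol below the minimum at the reactant end of the path; C5-C3 measures 1.66 Å (bond order 0.96). The path goes on beyond the point at 98% of that stretch: the energy there is still 18.2 kcal/mol above the minimum at the product end of the path. The step has a reaction energy in electronic energy between the minima at the two ends of the path at B3LYP-D3(BJ)/def2-SVP in the gas phase that comes to -44.6 kcal/mol.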